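Notes to self on the addition of `O=NO` to `O=C=O`, giving `O=C(O)[N+](=O)[O-]`. Labelled reaction: `O=[C:7]=[O:2].[OH:6][N:9]=[O:1]>>O=[C:7]([OH:2])[N+:9](=[O:1])[O-:6]`.

Start with what sits where. N9 carries two oxygens: O1 through a double bond and O6 through a single bond, and O6 holds the hydrogen H6. In the other molecule C7 stands between two doubly bonded oxygens, of which only O2 has a label. In the product C7 is attached to N9, O2 carries the former H6, and N9 is drawn with a positive formal charge next to a negative one on O6.

The bond changes can be read off directly. N9-C7 forms. O2-H6 forms. O6-H6 breaks. C7-O2 drops to a single bond. At the saddle point the reacting atoms form a ring of five: N9, C7, O2, H6 and O6. O1 and the unlabelled oxygen on C7 stay outside this ring.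

Now the energy question: how high is the saddle point above the two free molecules? Convention for all that comes next: the level is B3LYP-D3(BJ)/def2-SVP in the gas phase and the energies are given in electronic energy, unless something else is named; a barrier is counted from the separated molecules. All geometries, saddle point and minima alike, were optimised at that level, and every other level below is a single point on them. For the starting value the calculation gives a barrier of 20.1 kcal/mol in electronic energy above the separated molecules at B3LYP-D3(BJ)/def2-SVP in the gas phase.

How much does this number move when the level changes? I go through the levels by name, beginning with the same functional and basis set. There the calculation gives a barrier of 22.4 kcal/mol in electronic energy above the separated molecules at B3LYP/def2-SVP//B3LYP-D3(BJ)/def2-SVP in the gas phase. As a shift, going from B3LYP-D3(BJ)/def2-SVP to B3LYP/def2-SVP//B3LYP-D3(BJ)/def2-SVP, in electronic energy in the gas phase, raises the barrier, counted from the separated molecules, by 2.4 kcal/mol.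

Next functional, next basis set. The calculation gives a barrier of 27.2 kcal/mol in electronic energy above the separated molecules at M06-2X/def2-TZVP//B3LYP-D3(BJ)/def2-SVP in the gas phase. Against the geometry's own level, going from B3LYP-D3(BJ)/def2-SVP to M06-2X/def2-TZVP//B3LYP-D3(BJ)/def2-SVP, in electronic energy in the gas phase, raises the barrier, counted from the separated molecules, by 7.1 kcal/mol.

The remaining functional uses that same basis set, and the calculation gives a barrier of 28.3 kcal/mol in electronic energy above the separated molecules at ωB97M-V/def2-TZVP//B3LYP-D3(BJ)/def2-SVP in the gas phase. For this one, going from B3LYP-D3(BJ)/def2-SVP to ωB97M-V/def2-TZVP//B3LYP-D3(BJ)/def2-SVP, in electronic energy in the gas phase, raises the barrier, counted from the separated molecules, by 8.2 kcal/mol.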